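`CC(C)OC[C@@:8]1([F:6])[N:5]=[N:4]1`

Look at C8 in `CC(C)OC[C@@:8]1([F:6])[N:5]=[N:4]1>>CC(C)OC[C:8][F:6].[N:5]#[N:4]` and tell me what you see on it. You find a fluorine, F6, and a methylene group whose other bond runs to the oxygen of an isopropoxy group. The step drawn here, read from left to right, is a loss of dinitrogen from a diazirine to a carbene. What is the reactant, then? It is a three-membered ring of one carbon and two nitrogens, with a double bond between the two nitrogens. Which bonds are gone on the right-hand side? C8-N5 and C8-N4 break, both in the same step. Which are new? Between atoms that were apart, you find none. N5-N4 rises from a double to a triple bond, and that pair of atoms leaves as dinitrogen, `N#N`. What is the other product? It is the carbene `CC(C)OC[C:8][F:6]`, where C8 has two neighbours, F6 and the methylene carbon.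

The energies are electronic, in the gas phase; one set of geometries, optimised at B3LYP-D3(BJ)/def2-SVP, serves both levels; a reaction energy is the difference between the separate, relaxed molecules of the two sides. This step's reaction energy is 10.2 kcal/mol at M06-2X/def2-TZVP and 7.2 kcal/mol at ωB97M-V/def2-TZVP: the reaction energy shifts by -3.0 kcal/mol. For this class (107 counted steps), the shift has its median at -2.6 kcal/mol; -2.9 kcal/mol to -1.8 kcal/mol holds eight of ten; this step, one of those counted, lies under that span. For a further step in this class, its reaction energy at M06-2X/def2-TZVP less 2.6 kcal/mol stands for the one at ωB97M-V/def2-TZVP, with a margin of 0.8 kcal/mol (how far the span above reaches from its median); the margin is on the shift between the two levels alone, not on how accurate either level is. Applied to this step, the rule turns 10.2 kcal/mol into 7.6 kcal/mol (less 2.6 kcal/mol); the calculation at ωB97M-V/def2-TZVP has 7.2 kcal/mol; 0.4 kcal/mol apart, inside the margin; since the margin is the span's longer side, a step beyond the end nearer the median can still lie inside it.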